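At the reactant end of this path stand the nitrone `C=[N+]([O-])CC(=O)OC` and the alkene `C/C=C\CC#N`, and the step under discussion is drawn as `COC(=O)C[N+:6](=[CH2:1])[O-:2].C/[CH:4]=[CH:9]\CC#N>>COC(=O)C[N:6]1[CH2:1][C@H:9](CC#N)[C@H:4](C)[O:2]1`. The step drawn here, read from left to right, is a 1,3-dipolar cycloaddition of a nitrone to an alkene.

The structures say a good deal by themselves. In the nitrone, C1 is a methylene end joined by a double bond to N6. N6 carries a formal positive charge and also bears O2, which carries a formal negative charge, along with a side chain that ends in the ester group. In the alkene, a double bond joins C4 and C9. C4 bears a methyl group, and C9 bears a methylene that carries the cyano group.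

Two bonds form, C1-C9 and O2-C4. Thus the methylene end of the nitrone is joined to the alkene carbon with the cyano-bearing chain, and O2 is joined to the carbon with the methyl group. C1-N6 drops to a single bond, and C9-C4 drops to a single bond. The product is `COC(=O)C[N:6]1[CH2:1][C@H:9](CC#N)[C@H:4](C)[O:2]1`, whose ring of five atoms runs through N6, C1, C9, C4 and O2, and whose drawing has C9 and C4 as stereocentres and shows neither formal charge. In the calculation the transition state is endo, with the methyl group as the reference group.

From here on the account rests on computed quantities. What follows is electronic energy at B3LYP-D3(BJ)/def2-SVP in the gas phase, with each barrier counted from the complex of the two partners, wherever nothing else is named. By bond order is meant the Wiberg bond order in the IAO basis, by charge the IAO charge.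

Where do the atom pairs C1 and C9, and O2 and C4, stand at the opening of the stretch that matters for these bonds? 2% into the stretch of the path in which the bonds change, the electronic energy at B3LYP-D3(BJ)/def2-SVP in the gas phase stands at 4.7 kcal/mol above the complex of the two partners; C1-C9 is 2.76 Å long (bond order 0.06), O2-C4 is 2.51 Å long (0.06).

Where does the transition state lie? The transition state comes at 48% of the stretch of the path in which the bonds change. Judged by how far the bond changes have come, the transition state is early.

How high is the barrier? The climb comes to a barrier of 15.5 kcal/mol in electronic energy above the complex of the two partners at B3LYP-D3(BJ)/def2-SVP in the gas phase. Beside it stands a barrier of 19.7 kcal/mol in electronic energy above the complex of the two partners at ωB97M-V/def2-TZVP//B3LYP-D3(BJ)/def2-SVP in the gas phase.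

Along the path the bonds change in one stage.

How do C1-C9 and O2-C4 stand beyond the barrier? 75% into the stretch of the path in which the bonds change, the electronic energy at B3LYP-D3(BJ)/def2-SVP in the gas phase stands at 4.0 kcal/mol above the complex of the two partners; C1-C9 is 1.83 Å long (bond order 0.80), O2-C4 is 1.82 Å long (0.68). At 75% of that stretch the path is not yet at its end: the energy there lies 28.0 kcal/mol above the minimum at the product end of the path. Overall, the path carries a -24.0 kcal/mol reaction energy in electronic energy between the minima at the two ends of the path at B3LYP-D3(BJ)/def2-SVP in the gas phase.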